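The forecaster saw the two drawn structures, the list of bonds that change, and the question put to it. It saw no energy, no distance and no bond order. The reactant is `C[c:2]1[n:5][c:6](C)[cH:9][o:8]1`, a five-membered ring with one methyl group on C2 and another on C6. The product is `C[C:2]1=[N:5][C:6]1(C)[CH:9]=[O:8]`, a three-membered ring made of C2, N5 and C6, with C9 and O8 now standing outside it as a formyl group on C6.

What must happen can be read from the drawings. C2-O8 breaks, which opens the five-membered ring. C2-C6 forms, which closes the three-membered one. The reacting atoms C2, C6, C9 and O8 make up a ring of four atoms at the transition state.

Where on the path would the transition state lie? The forecaster reasoned that the reactant gives up the stabilisation of its conjugated ring for a small unsaturated ring with a localised double bond. It reasoned that the step should therefore cost energy, and that the transition state should look like the product.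

How long would the two bonds be there? The forecaster expected the new bond across the ring to be close to made. It expected the carbon-oxygen bond to be stretched but still within reach of its carbon.

How high would the barrier be? The forecaster thought that the lost stabilisation and the cost of the small ring should both be paid on the way up. It guessed a height that would leave the step open only to light or to very strong heating.

Now the geometry of the saddle point. The calculation gives 2.04 Å for C2-C6 and 2.44 Å for C2-O8 at the transition state. For reference, the ends of the path show a C2-O8 distance of 1.36 Å at the reactant end of the path and a C2-C6 distance of 1.47 Å at the product end of the path.

How far has each bond changed at that point? Here the charges are IAO charges and the bond orders are of Wiberg's kind, in the IAO basis, at B3LYP-D3(BJ)/def2-SVP. The calculation gives a C2-C6 bond order of 0.30 at the transition state and a C2-O8 bond order of 0.12. By this count C2-O8 has covered 91% of the way to its product bond order, while C2-C6 has covered 31% of the way to its product bond order. As for the sequence, along the path C2-O8 changes before C2-C6, and the path runs in two stages through a single transition state, with no minimum between them.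

Where does the charge go as the oxygen leaves? The calculation finds O8 with a charge of -0.26 e at the reactant end of the path and then O8 with a charge of -0.54 e at the transition state.

Which motion carries the molecule over the top? The saddle point has a single imaginary frequency of 464i cm-1, and of the stretching of the two forming and breaking bonds in the imaginary mode, C2-C6 makes up 96%.

Then the energies. For these, what follows is electronic energy at ωB97M-V/def2-TZVP on geometries from B3LYP-D3(BJ)/def2-SVP in the gas phase wherever nothing else is named, with each barrier counted from the minimum at the reactant end of the path. The calculation gives a reaction energy of 42.5 kcal/mol in electronic energy between the minima at the two ends of the path at ωB97M-V/def2-TZVP//B3LYP-D3(BJ)/def2-SVP in the gas phase. For the climb, the same saddle point gives a barrier in electronic energy above the minimum at the reactant end of the path in the gas phase of 81.4 kcal/mol at B3LYP-D3(BJ)/def2-SVP, 83.4 kcal/mol at M06-2X/def2-TZVP and 82.5 kcal/mol at ωB97M-V/def2-TZVP.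

The verdicts come item by item. On the place of the saddle point: the blind forecast that the transition state would be late holds: this is a late transition state. On the closing bond: the blind forecast of 1.85 Å for C2-C6 at the transition state came out 0.19 Å too short. On the opening bond: the forecast of 2.00 Å for C2-O8 came out 0.44 Å too short. On the height: the blind forecast of 62.0 kcal/mol for the barrier in electronic energy above the minimum at the reactant end of the path at ωB97M-V/def2-TZVP//B3LYP-D3(BJ)/def2-SVP in the gas phase came out 20.5 kcal/mol too low.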